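Which bonds have to be made and broken in `COC(=O)[N-:5][N+:8](C)=[CH2:4].Clc1ccc([C:3]#[CH:1])cc1>>COC(=O)[N:5]1[N:8](C)[CH2:4][CH:1]=[C:3]1c1ccc(Cl)cc1`?

The step drawn here, read from left to right, is a 1,3-dipolar cycloaddition of an azomethine imine to an alkyne.

Two bonds form, C4-C1 and N5-C3, and each joins one molecule to the other. No atom leaves its partner: C4-N8 drops to a single bond and C1-C3 drops to a double bond, and neither of them breaks.

What does the first molecule bring to these bonds? In `[CH2:4]=[N+:8](C)[N-:5]C(=O)OC`, C4 is a methylene end, doubly bonded to N8. N8 carries a methyl group and the formal positive charge. N5, bonded to N8, carries the formal negative charge and a methoxycarbonyl group.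

What does the second molecule bring? `[CH:1]#[C:3]c1ccc(Cl)cc1` is an alkyne with two different ends. C1 carries a hydrogen atom. C3 carries a phenyl ring, and that ring has a chlorine atom para to the alkyne.

Which end of the alkyne meets which end of the first molecule? The hydrogen-bearing C1 bonds to the methylene carbon C4, and the aryl-bearing C3 bonds to N5, the nitrogen with the methoxycarbonyl group.

What stands at the end of the step? `COC(=O)[N:5]1[C:3](c2ccc(Cl)cc2)=[CH:1][CH2:4][N:8]1C` is a five-membered ring of the atoms N5, N8, C4, C1 and C3, with its two nitrogen atoms adjacent. It carries no formal charge on either nitrogen.

Barriers are told in electronic energy, at B3LYP-D3(BJ)/def2-SVP; the zero of every barrier is the separated molecules; a solvent model enters by single points alone, on the geometries optimised in the gas phase.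

For this step the calculation gives a barrier of 4.4 kcal/mol in a conductor-like polarizable continuum model of acetonitrile and of 3.6 kcal/mol in the SMD (solvation model based on density) continuum model of acetonitrile; that makes a shift of -0.8 kcal/mol.

Among the steps counted for the class, 207 in all, the barrier shifts by a median of -0.7 kcal/mol, in eight of ten steps by -1.3 kcal/mol to -0.3 kcal/mol; this step, itself counted, lies within that span.

Turning to a further step of this class, take 0.7 kcal/mol off the value in the conductor-like model of acetonitrile, and the result estimates that step's barrier in the SMD model of acetonitrile; that estimate has a margin of 0.6 kcal/mol, the span's greatest distance from the median; the margin tells how well the one model's barrier can stand in for the other's, nothing on either model's accuracy; more than half of the median shift is margin here (0.6 kcal/mol of 0.7 kcal/mol): the direction carries to a further step, the size much less so.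

This step's barrier by the rule is 4.4 kcal/mol less 0.7 kcal/mol, which is 3.7 kcal/mol, beside 3.6 kcal/mol computed in the SMD model of acetonitrile, a distance of 0.1 kcal/mol, inside the margin; with nothing taken off the gap would be 0.8 kcal/mol.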